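One bond has to form and two have to break in `C[C:1](CC1CCC1)([CH3:4])[N+:8](=[O:3])[O-:2]>>C[C:1](CC1CCC1)=[CH2:4].[N:8](=[O:3])[OH:2]`: H4-O2 forms, H4-C4 breaks and C1-N8 breaks. As drawn, from left to right, this step is a five-centre loss of nitrous acid from a nitroalkane. Trust the drawing only for what it shows. C1 carries a methyl group, the methyl carbon C4, the nitrogen N8 and a methylene link to a side ring. That ring has four carbons, and none of its bonds changes in the reaction as drawn. N8 holds two oxygens, O2 and O3, and the formal charges are plus on N8 and minus on O2. H4 names the hydrogen of C4 that moves, and the labels single out O2 among the two oxygens on N8. H4 starts on C4 and ends on O2, so the hydrogen has to cross from a carbon to an oxygen. On the product side C4-C1 rises to a double bond, and N8 leaves with O2, O3 and H4 as nitrous acid.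

The drawing gives no heights and no distances along the way; those have to come from the calculation. Two terms need fixing for those numbers. Bond orders are Wiberg bond orders in the IAO basis. For the energies, here the level is B3LYP-D3(BJ)/def2-SVP in the gas phase, energies are told in electronic energy and a barrier is measured from the minimum at the reactant end of the path, save where something else is named.

Look at H4, at O2 and at C1-N8: in the calculation, the point at 26% of the stretch of the path in which the bonds change has an electronic energy at B3LYP-D3(BJ)/def2-SVP in the gas phase of 16.5 kcal/mol above the minimum at the reactant end of the path, with 1.99 Å for H4-O2 (bond order 0.04), 1.10 Å for H4-C4 (0.90), 1.90 Å for C1-N8 (0.60). Where does the transition state lie? The transition state is reached at 79% of the stretch of the path in which the bonds change. How high does it stand? The calculation finds a barrier that comes to 41.8 kcal/mol above the minimum at the reactant end of the path, in electronic energy at B3LYP-D3(BJ)/def2-SVP in the gas phase. Set beside it stands a barrier that comes to 44.4 kcal/mol above the minimum at the reactant end of the path, in electronic energy at ωB97M-V/def2-TZVP//B3LYP-D3(BJ)/def2-SVP in the gas phase.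

Does H4-C4 go and H4-O2 come one after the other, or do they move as one? Along the path H4-C4 and H4-O2 change together. At what point of the stretch is each of these two bonds at the middle of its change? H4-C4 has made half of its change by 78% of the stretch of the path in which the bonds change, and H4-O2 has made half of its change by 79% of that stretch. And the bond to N8, C1-N8? C1-N8 has made half of its change by 59% of that stretch. How far has the set of three moved at the transition state, in bond order? The three forming and breaking bonds have made 63% of their change in bond order at the transition state, on average: by that measure (under 40% early, over 60% late) it is late; where it lies on the way, in per cent of the stretch, is another measure.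

Check H4 again, and C1-N8 too: the point at 99% of the stretch of the path in which the bonds change has an electronic energy at B3LYP-D3(BJ)/def2-SVP in the gas phase of 31.4 kcal/mol above the minimum at the reactant end of the path, with 1.00 Å for H4-O2 (bond order 0.74), 1.82 Å for H4-C4 (0.09), 2.41 Å for C1-N8 (0.04). At 99% of that stretch the path is not yet at its end: the energy there lies 11.5 kcal/mol above the minimum at the product end of the path. The step carries a 19.9 kcal/mol reaction energy between the minima at the two ends of the path, in electronic energy at B3LYP-D3(BJ)/def2-SVP in the gas phase.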